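`N#C[C@@H]1[NH:8]C[CH2:5]1`

Student: How does the hydrogen get from the ring carbon to the ring nitrogen in this cyano-substituted azetidine, and what does the trip cost?

Tutor: Begin with the bookkeeping. One bond, C5-H5, breaks, and one bond, N8-H5, forms. Nothing else in the drawing changes its connections. The starting molecule is `N#C[C@@H]1[NH:8]C[CH2:5]1`, a ring of four atoms made of one nitrogen and three carbons. One ring carbon carries the cyano group, and that carbon is joined to both N8 and C5. N8 and C5 therefore stand opposite each other in the ring, with one ring atom between them on either side. The product is `N#C[C@@H]1[NH2+:8]C[CH-:5]1`. In it N8 holds two hydrogens and a formal positive charge, while C5 keeps one hydrogen and a formal negative charge. The whole change reads `N#C[C@@H]1[NH:8]C[CH2:5]1>>N#C[C@@H]1[NH2+:8]C[CH-:5]1`. In the transition state the reacting atoms form a ring of four atoms.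

That leaves several things open, and I will take them as we walk along the path. Where do the atoms stand when the bond changes start? Do the two bonds change one after the other, or together? Where on the path does the transition state lie? How high is the barrier?

Two conventions come before any value. For the energies, energies are given in electronic energy at B3LYP-D3(BJ)/def2-SVP in the gas phase, unless something else is named, and a barrier is counted from the minimum at the reactant end of the path. For the bonds, by bond order is meant the Wiberg bond order in the IAO basis.

Now look at H5 at the start of the stretch, and ask to which of its two partners it belongs there. The calculation gives this answer for the molecule: 1% into the stretch of the path in which the bonds change, the electronic energy at B3LYP-D3(BJ)/def2-SVP in the gas phase stands at 26.9 kcal/mol above the minimum at the reactant end of the path; N8-H5 is 1.80 Å long (bond order 0.03), C5-H5 is 1.12 Å long (0.88).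

Next comes the question of sequence for the two bonds to H5. According to the calculation, along the path C5-H5 and N8-H5 change together.

As for the position of the top of the path, the calculation finds that the transition state lies at 61% of the stretch of the path in which the bonds change.

Move on past that place and look at H5 again, with the same question about its two partners. On the product side of the top, 72% into the stretch of the path in which the bonds change, the electronic energy at B3LYP-D3(BJ)/def2-SVP in the gas phase stands at 78.4 kcal/mol above the minimum at the reactant end of the path; N8-H5 is 1.10 Å long (bond order 0.68), C5-H5 is 1.79 Å long (0.18). Set the lengths and bond orders of this point beside those of the starting point yourself; that comparison is worth doing by hand.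

What remains is the height of the climb. For the path itself the calculation gives a barrier of 79.9 kcal/mol in electronic energy above the minimum at the reactant end of the path at B3LYP-D3(BJ)/def2-SVP in the gas phase. On the same geometries the second method gives a barrier of 79.6 kcal/mol in electronic energy above the minimum at the reactant end of the path at ωB97M-V/def2-TZVP//B3LYP-D3(BJ)/def2-SVP in the gas phase.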